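The nitrone `CC[N+:1](=[CH2:7])[O-:8]` carries an ethyl group on N1, which bears a formal positive charge. C7 is a methylene end joined to N1 by a double bond, and O8, with a formal negative charge, is also bonded to N1. The alkene `FC(F)(F)[C:6]1=[CH:3]CCC1` is a ring of five carbons with one double bond. On that double bond, C6 carries the trifluoromethyl group and C3 carries one hydrogen, and both atoms belong to the ring. The product is `CC[N:1]1[CH2:7][C@@H:3]2CCC[C@:6]2(C(F)(F)F)[O:8]1`. As drawn, from left to right, this step is a 1,3-dipolar cycloaddition of a nitrone to an alkene. The group on the reacting carbon of the ring sits under the dipole's middle atom, and the ring that holds the reacting double bond points away from that atom.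

Comparing the two sides of the drawing, two bonds form: C7-C3 is a new bond and O8-C6 is a new bond, so N1, C7, C3, C6 and O8 close into a ring. C3-C6 drops to a single bond, and C7-N1 drops to a single bond.

The open questions concern energy. How high is the saddle point above the separated molecules? How far does that height move when the level changes while the structures stay the same? What does a continuum solvent do to it? Where does the path end?

The barrier of this one saddle point can be quoted as several different numbers, each correct in its own setting, and each number needs its setting named. For the starting value, the level is ωB97M-V/def2-TZVP//B3LYP-D3(BJ)/def2-SVP in the gas phase, the energies are given in electronic energy and a barrier is counted from the separated molecules, unless something else is named. The calculation finds a barrier of 10.4 kcal/mol in electronic energy above the separated molecules at ωB97M-V/def2-TZVP//B3LYP-D3(BJ)/def2-SVP in the gas phase.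

What happens to the number when the level alone is changed? One set of structures, the saddle point and the minima on both sides as optimised at B3LYP-D3(BJ)/def2-SVP, gives a barrier in electronic energy above the separated molecules in the gas phase of 4.2 kcal/mol at B3LYP-D3(BJ)/def2-SVP, 4.1 kcal/mol at B3LYP-D3(BJ)/6-31G(d), 11.1 kcal/mol at B3LYP-D3(BJ)/def2-TZVP, 11.4 kcal/mol at M06-2X/def2-TZVP and 10.4 kcal/mol at ωB97M-V/def2-TZVP. Measured from the level of the geometries, going from B3LYP-D3(BJ)/def2-SVP to B3LYP-D3(BJ)/6-31G(d)//B3LYP-D3(BJ)/def2-SVP, in electronic energy in the gas phase, moves the barrier, counted from the separated molecules, by 0.1 kcal/mol: the two values count as about the same. The next comparison keeps the functional: going from B3LYP-D3(BJ)/def2-SVP to B3LYP-D3(BJ)/def2-TZVP//B3LYP-D3(BJ)/def2-SVP, in electronic energy in the gas phase, raises the barrier, counted from the separated molecules, by 6.9 kcal/mol. In the third comparison, going from B3LYP-D3(BJ)/def2-SVP to M06-2X/def2-TZVP//B3LYP-D3(BJ)/def2-SVP, in electronic energy in the gas phase, raises the barrier, counted from the separated molecules, by 7.2 kcal/mol.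

Continuum solvent models come last, each applied to the same saddle point. For the first solvent, the barrier, counted from the separated molecules, rises by 1.4 kcal/mol on the way from the gas phase into a conductor-like polarizable continuum model of toluene, at B3LYP-D3(BJ)/def2-SVP, in electronic energy, and the barrier, counted from the separated molecules, rises by 1.7 kcal/mol on the way from the gas phase into the SMD (solvation model based on density) continuum model of toluene, at B3LYP-D3(BJ)/def2-SVP, in electronic energy. For the second solvent, the barrier, counted from the separated molecules, rises by 2.6 kcal/mol on the way from the gas phase into a conductor-like polarizable continuum model of acetonitrile, at B3LYP-D3(BJ)/def2-SVP, in electronic energy, and the barrier, counted from the separated molecules, rises by 2.0 kcal/mol on the way from the gas phase into the SMD (solvation model based on density) continuum model of acetonitrile, at B3LYP-D3(BJ)/def2-SVP, in electronic energy.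

That leaves the end of the path. The step has a -24.4 kcal/mol reaction energy in electronic energy between the minima at the two ends of the path at B3LYP-D3(BJ)/def2-SVP in the gas phase. The step shows a -30.6 kcal/mol reaction energy in electronic energy between the minima at the two ends of the path at ωB97M-V/def2-TZVP//B3LYP-D3(BJ)/def2-SVP in the gas phase.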